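Notes on a boron step, starting from the groups at the reacting atoms as drawn: `C[B:4](C)[CH2:2]/[CH:7]=[CH:9]\c1ccncc1>>C[B:4](C)[C@@H:9](c1ccncc1)[CH:7]=[CH2:2]`. As drawn, from left to right, this step is a 1,3-borotropic shift of an allylboron compound. B4 carries two methyl groups and the methylene carbon C2, three carbons in all, and the drawing gives it no formal charge. C2 bears two hydrogens and links B4 to C7. C7 bears one hydrogen and is double-bonded to C9. C9 bears one hydrogen and a pyridine ring, joined through the ring carbon opposite the nitrogen. The double bond is drawn with C2 and the ring on the same side. The ring nitrogen has only its two ring bonds and no formal charge. The reacting atoms form a chain, B4, C2, C7, C9, with the ring at the C9 end. Now the bonds. B4-C9 forms. B4-C2 breaks. C2-C7 rises to a double bond, and C7-C9 drops to a single bond. The two methyl groups stay on B4 and the ring stays on C9; none of their bonds is among those that change. In the product, C9 is a stereocentre, with its configuration as drawn, bearing B4, C7, the ring and its hydrogen, and C2 is the terminal methylene end of a vinyl group. Counted from the reactant at its lowest located minimum: electronic energies, gas phase, geometries from B3LYP-D3(BJ)/def2-SVP throughout. This step's barrier is 16.6 kcal/mol at B3LYP-D3(BJ)/def2-SVP and 13.7 kcal/mol at ωB97M-V/def2-TZVP: it moves by -2.9 kcal/mol. Eight of ten of the 131 steps of its class computed alike show a move between -2.9 kcal/mol and -0.5 kcal/mol, with a median of -1.6 kcal/mol: this step lies at the lower edge of that span. What to allow for on a next step of this class computed alike: 1.3 kcal/mol around the barrier at B3LYP-D3(BJ)/def2-SVP with the class's median added, as in eight of ten or more of these steps. This step's own sum, 15.0 kcal/mol, misses its barrier at ωB97M-V/def2-TZVP by 1.3 kcal/mol: within the allowance; without the median added the miss is 2.9 kcal/mol; this step is itself among the 131 steps counted.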